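What bonds are made and broken in the step `COC(=O)C[C:8]1([N+:5](C)(C)[O-:3])CC[CH2:2]1>>COC(=O)C[C:8]1=[CH:2]CC1.C[N:5](C)[OH:3]`, and how high is its barrier? The step drawn here, read from left to right, is a Cope elimination. The bond to be made is H2-O3; the bonds to be broken are H2-C2 and C8-N5. The reactant is a cyclobutane, and C8 and C2 are directly bonded neighbours in its four-membered ring. C8 is the substituted ring carbon: it bears N5 and a methylene group carrying the methyl ester. N5 carries two methyl groups and O3, with a formal positive charge on N5 and a formal negative charge on O3. This end of the molecule is an amine oxide. C2 is a ring methylene carbon, and H2 is one of its two hydrogens. The step gives two molecules. One is a cyclobutene: C2-C8 rises to a double bond, C8 bears the ester side chain as its one substituent, and C2 bears a single hydrogen. The other is a neutral hydroxylamine, in which O3 bears the former H2 and N5 has no formal charge. The class here is one where one molecule passes through the saddle point; the barriers stand above the reactant at its lowest located minimum, and B3LYP-D3(BJ)/def2-SVP, gas phase, supplied energies, geometries and harmonic frequencies. No vibration is ever at rest; what all of them keep at absolute zero is the zero-point energy, and its change enters the barrier. -4.5 kcal/mol: that is the correction of this step, whose barrier is 21.4 kcal/mol in electronic energy and 16.9 kcal/mol with zero-point energy. -4.3 kcal/mol is the median correction over 86 of the class's steps, and -4.8 kcal/mol to -3.6 kcal/mol holds four in five of them; the step told here lies inside that range. An estimate for a further step of the class: its electronic barrier with 4.3 kcal/mol taken off, give or take 0.7 kcal/mol; at least four counted steps in five bear that out. Here: 17.1 kcal/mol with the median correction, 16.9 kcal/mol by the calculation: 0.2 kcal/mol apart, inside the margin. B3LYP-D3(BJ)/def2-SVP puts this step's electronic barrier too low: on the same geometries ωB97M-V/def2-TZVP gives 31.8 kcal/mol.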